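`O=[C:8]1[CH2:1]/[C:9](=C\c2ncco2)[O:3]1`

C1-C8 and O3-C9 are the bonds at issue in `O=[C:8]1[CH2:1]/[C:9](=C\c2ncco2)[O:3]1>>O=[C:8]=[O:3].C(c1ncco1)=[C:9]=[CH2:1]`.

The step drawn here, read from left to right, is a loss of carbon dioxide from a 4-alkylidene beta-lactone to an allene.

What is the reactant? It is a lactone with a ring of four atoms: C8, C1, C9 and O3. C8 is the carbonyl carbon, doubly bonded to its oxygen outside the ring and singly bonded to O3 and C1. C1 is a methylene carbon. C9 bears, outside the ring, a double bond to a methine carbon. That carbon has one hydrogen and an oxazole ring, attached through the oxazole carbon that lies between its nitrogen and its oxygen.

Which bonds change? C1-C8 breaks and O3-C9 breaks. These are opposite sides of the ring of four. No bond forms between atoms that were apart.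

What is new in the products? C1-C9 rises to a double bond, and C8-O3 rises to a double bond. C8 now bears two double bonds to oxygen, in carbon dioxide. C9 now bears two double bonds, one to C1 and one to the methine carbon, in an allene with C1 as its methylene end.

One level throughout, B3LYP-D3(BJ)/def2-SVP, geometries and harmonic frequencies included; 298.15 K, an ideal gas at 1 atm; in this class one molecule passes through the saddle point; each barrier is taken from the reactant at its lowest located minimum.

A free energy of activation holds more than the electronic barrier: the changes in zero-point energy and thermal enthalpy, and the entropy change times minus the temperature.

This step's barrier goes from 53.3 kcal/mol in electronic energy to 49.0 kcal/mol in free energy: by -4.3 kcal/mol.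

The entropy term alone comes to -1.7 kcal/mol: a single molecule keeps its translation and nearly all its rotation on the way to the saddle point.

Four in five of 60 counted steps of the class show a correction from -4.5 kcal/mol to -3.1 kcal/mol, median -3.9 kcal/mol; this step's correction lies inside that range.

Taking 3.9 kcal/mol off the electronic barrier of each of these steps gave the one in free energy to within 0.8 kcal/mol in at least four cases in five: the margin to keep.

Checked on this step itself: 49.4 kcal/mol from the rule, 49.0 kcal/mol from the calculation, a distance of 0.4 kcal/mol, inside the margin.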